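You have two molecules in front of you, and the groups on their reacting atoms can be read straight off the drawing: `[H]/N=[CH:8]\[O:2]CC.C=[CH2:7]>>[H]/N=[CH:8]\[CH:7]=C.CC[OH:2]`. In this step, as in every member of its class, a carbon-carbon bond forms, a hydrogen-oxygen bond forms, a carbon-hydrogen bond breaks and a carbon-oxygen bond breaks; the members are steps that start from two molecules, all from a public data set and recomputed here. Of a structure only the changing bonds, and which of them have an atom in common, decide on membership; 10 non-hydrogen atoms is the largest member's size. What is the molecule that holds C8? It is ethyl formimidate: C8 carries one hydrogen, a double bond to a nitrogen that bears its own hydrogen, and O2, while O2 carries the ethyl group, whose methylene carbon stands next to it. And the partner? That is ethene, with C7 as one of its two carbons: C7 bears H7, a second hydrogen and a double bond to the methylene end. No atom carries a formal charge as drawn. Which bonds change, then? You join C7 to C8 and hand H7 from C7 to O2: C8-C7 forms, O2-H7 forms, H7-C7 breaks and O2-C8 breaks. At the saddle point the reacting atoms C8, O2, H7 and C7 form a ring of four atoms. What is new on the right? C8 now bears a vinyl group where the ethoxy group stood, which gives an imine joined to a carbon-carbon double bond, and O2 now bears the former H7, which gives ethanol. On geometries from B3LYP-D3(BJ)/def2-SVP throughout: electronic energies in the gas phase, with barriers from the separated molecules. This step's barrier is 75.5 kcal/mol at B3LYP-D3(BJ)/def2-SVP and 82.9 kcal/mol at ωB97M-V/def2-TZVP: it moves by +7.4 kcal/mol. For that change the class's median is +6.3 kcal/mol over 72 steps computed alike; eight of ten lie between +4.5 kcal/mol and +8.4 kcal/mol; this step lies inside that span. What carries over to a next step computed alike is the barrier at B3LYP-D3(BJ)/def2-SVP plus the class's median, with an allowance of 2.1 kcal/mol, as an estimate of the barrier at ωB97M-V/def2-TZVP: the sum lay that near in eight of ten or more of the steps counted. This step's own barriers, 75.5 kcal/mol at B3LYP-D3(BJ)/def2-SVP and 82.9 kcal/mol at ωB97M-V/def2-TZVP, differ by 7.4 kcal/mol; with the median added the sum reads 81.8 kcal/mol and misses by 1.1 kcal/mol: within the allowance. This step is one of the 72 steps counted.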